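Let us put both reactants on the board and read off what sits where. The methyl member is `C=[C:2](/[C:1](C)=[N:7]/N)[CH3:3]`, the hydrogen member is `C=[C:2](/[CH:1]=[N:7]/N)[CH3:3]`. In each, C2 carries a terminal methylene group, the methyl carbon C3 and C1; C1 is double-bonded to N7, and N7 carries an amino group. The products are `C=[C:2]=[C:1](C)[N:7](N)[CH3:3]` and `C=[C:2]=[CH:1][N:7](N)[CH3:3]`. Set reactant and product side by side: C3-N7 forms, C3-C2 breaks, C1-C2 rises to a double bond, and C1-N7 drops to a single bond. C2 is then the middle carbon of an allene, and N7 bears both the methyl group and the amino group. The reacting atoms C1, C2, C3 and N7 form a ring of four atoms at the transition state.

What is changed between the two members? Only the group on C1: a methyl group in one, a hydrogen in the other. C1 takes no part in the bond that forms or in the bond that breaks. It is the neighbour of both C2 and N7, the two atoms between which C3 is exchanged, and its own two bonds in the ring change their order.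

Before we look at any number, here is what a forecaster working from the structures alone said. The forecaster pictured the three atoms C2, C1 and N7 as one delocalised unit at the transition state, and it thought that the developing electron deficiency or radical character would gather on the two outer atoms. A methyl group on the middle atom should then help only weakly, by donation and polarisation toward those outer positions. The forecaster reasoned that a methyl group on the allene end would stabilise the product somewhat, and it expected part of that to be felt at the transition state. The forecaster judged the added closeness of the two methyl groups in the product to weigh less than the electronic help. Both barriers were expected to be high, with the methyl member somewhat below the other.

A word on conventions: what follows is electronic energy at B3LYP-D3/TZVP in the gas phase wherever nothing else is named, with each barrier counted from the reactant as the data set optimised it on its own. The energies are the RGD1 data set's own, at B3LYP-D3/TZVP; the set assigned each saddle point to its reaction with a trained classifier and reports no path followed from any of them at a DFT level; bond orders and charges are ours, at B3LYP-D3(BJ)/def2-SVP on the data set's geometries. On which member comes out where, the blind forecast that the methyl member would have the lower barrier holds: the barrier in electronic energy at B3LYP-D3/TZVP in the gas phase (above the reactant as the data set optimised it on its own) for the hydrogen member, 97.8 kcal/mol, is higher than that for the methyl member, 95.3 kcal/mol. The barrier in electronic energy at B3LYP-D3/TZVP in the gas phase (above the reactant as the data set optimised it on its own) of the methyl member lies 2.5 kcal/mol below that of the hydrogen member. For the size of that gap, the blind forecast of 1.5 kcal/mol for the gap by which the methyl member would lie below the other, both barriers taken in electronic energy at B3LYP-D3/TZVP in the gas phase (above the reactant as the data set optimised it on its own), came out 1.0 kcal/mol too small, which counts as a hit.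

Now we look at the two saddle points, and for that we need a definition: by bond order is meant the Wiberg bond order in the IAO basis, at B3LYP-D3(BJ)/def2-SVP on the data set's geometries. The bonds to ask about are the two at the migrating carbon, C3-C2 and C3-N7. In the calculation, at the transition state of the hydrogen member, C3-C2 is further along than C3-N7. With both members next to each other, the two members are about the same in the mean share of their change in bond order that the two forming and breaking bonds have made, the share of its change in bond order that C3-N7 has made, the share of its change in bond order that C3-C2 has made and the synchronicity, all at the transition state. As to position, the transition state is central in both members. That leaves the two product sides: the reaction energy in electronic energy at B3LYP-D3/TZVP in the gas phase (between the molecules of the two sides, each as the data set optimised it on its own) for the hydrogen member, 31.8 kcal/mol, and that for the methyl member, 31.4 kcal/mol, are about the same.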